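`CO[C:6]1=[CH:8][C@@:7]2(C(F)(F)F)[C:9](=O)[O:1][C@@H:11]1[CH:5]=[CH:3]2>>O=[C:9]=[O:1].CO[c:6]1[cH:11][cH:5][cH:3][c:7](C(F)(F)F)[cH:8]1`

`CO[C:6]1=[CH:8][C@:7]2(C)[CH:3]=[CH:5][C@H:11]1[O:1][C:9]2=O>>CO[c:6]1[cH:11][cH:5][cH:3][c:7](C)[cH:8]1.O=[C:9]=[O:1]`

One class holds both reactions shown: taken from left to right as drawn, either one is a retro-Diels-Alder loss of carbon dioxide from the bicyclic adduct of a 2-pyrone and an alkyne.

The trifluoromethyl member carries a trifluoromethyl group on C7, and the methyl member carries a methyl group on that atom; this is the single change between the two structures. On the left-hand side of each reaction stands one molecule, the bicyclic adduct, with C7 and C11 as its bridgeheads. Three two-atom bridges join them: C8 and C6, with a methoxy group on C6; C3 and C5; and the ester bridge of C9 and O1, with a carbonyl oxygen on C9. On the right-hand side stand two molecules: carbon dioxide, which holds C9 and O1, and a benzene derivative whose ring is made up of C6, C11, C5, C3, C7 and C8. Two bonds break, C7-C9 and C11-O1. No pair of atoms unbonded on the left-hand side is bonded on the right-hand side. O1-C9 rises to a double bond. C7-C3, C7-C8, C5-C11 and C11-C6 gain double-bond character, and C3-C5 and C8-C6, drawn double on the left-hand side, stand as bonds of the benzene ring on the right-hand side. On the left-hand side the changed group sits on C7, an atom of the breaking bond C7-C9, and further off from C11-O1. On the right-hand side it sits on the ring at C7, with C8 between it and the methoxy-bearing C6.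

Neither the level nor the medium changes: each number is a reaction energy at B3LYP-D3(BJ)/def2-SVP in the gas phase; a reaction energy is, for both members, the difference between the separate, relaxed molecules of the two sides, left-hand side subtracted from right-hand side; structures are not part of the comparison: reactants and products are those of B3LYP-D3(BJ)/def2-SVP, and so are the harmonic frequencies; a difference of 1.0 kcal/mol or less is too close to call; above that, the lower reaction energy is the more negative or less positive one; the conditions behind a free energy are an ideal gas at 1 atm for each molecule, and 298.15 K; two product molecules have more free motion than the one reactant had, and only the free energy counts that gain of entropy. For the reaction energy in electronic energy the calculation returns -48.5 kcal/mol for the trifluoromethyl member and -46.2 kcal/mol for the methyl member: the trifluoromethyl member is lower in reaction energy by 2.3 kcal/mol. The trifluoromethyl member's reaction energy in free energy amounts to -62.8 kcal/mol, the methyl member's to -60.8 kcal/mol, so that the trifluoromethyl member lies 2.0 kcal/mol lower. The difference, the methyl member's reaction energy less the trifluoromethyl member's, is itself a reaction energy: that of a formal exchange, the methyl member's reaction run forwards and the trifluoromethyl member's run backwards. The step from electronic energy to free energy changes the reaction energy of the trifluoromethyl member by -14.3 kcal/mol and that of the methyl member by -14.6 kcal/mol; that takes the difference from +2.3 kcal/mol to +2.0 kcal/mol: a change of 0.3 kcal/mol. For this class the count runs over 326 pairs, which draw on 245 reactions: by size, reaction energies shift by 13.4 kcal/mol in the median and differences change by 0.4 kcal/mol; eight in ten differences change by no more than 0.8 kcal/mol; 247 pairs can be ranked in electronic energy, and in free energy the ranking is unchanged in 213, reversed in none and lost, as too close, in 34; this pair is part of that count. Looking ahead to the next pair of this class, carry the difference in electronic energy over unchanged; eight times out of ten the difference in free energy lies within 0.8 kcal/mol of that; of the 247 ranked pairs the ranking survives in 213; single reaction energies are shifted at least twice as much, 13.4 kcal/mol against 0.4 kcal/mol in the median; the counts compare one setting with the other and give no verdict on the harmonic treatment. For this pair the rule is off by 0.3 kcal/mol, a miss within the 0.8 kcal/mol that covers eight pairs in ten; the trifluoromethyl member stays the lower member, in electronic energy and in free energy.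

How often such an estimate holds was counted on some computed cases of the class; for further cases it may hold less often.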